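In `C[N:5]=[N+:4]=[N-:8].COC(=O)CC[C:7]#[CH:2]>>COC(=O)CC[c:7]1[n:5](C)[n:4][n:8][cH:2]1`, N5 carries a methyl group and N8 is the bare end of the three-nitrogen chain, with N4 in its middle. C2 carries a hydrogen, and C7 carries two methylene groups that lead on to the ester group.

The step drawn here, read from left to right, is a 1,3-dipolar cycloaddition of an azide to an alkyne.

Partner A is `C[N:5]=[N+:4]=[N-:8]`, which bears N4, N5 and N8, and partner B is `[CH:2]#[C:7]CCC(=O)OC`, which bears C2 and C7.

Which bonds have to form? N5-C7 and N8-C2 form, one at each end of the azide. C7 and C2 are joined by a triple bond in partner B. The product holds a five-membered ring.

What do the structures lead one to expect? The forecaster reasoned that neither partner was strongly polarized and that the frontier orbital gap would be large. It judged that the ester group stood too far from C7 to have any meaningful effect on the alkyne. The forecaster reasoned from these points to a figure for the barrier. It mistook N8 for the more nucleophilic end of the azide, which is in fact the methyl-bearing N5, and it thought that C2 was the more electrophilic end of the alkyne. It expected N8-C2 to be the shorter bond at the transition state and the further along, with N5-C7 longer and lagging.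

How long are the forming bonds at the saddle point? The optimised structure has N5-C7 at 2.22 Å and N8-C2 at 2.13 Å at the transition state. For the bond at the methyl-bearing nitrogen, the forecast of 2.30 Å for N5-C7 proved 0.08 Å too long, which counts as a hit. The forecast of 2.15 Å for N8-C2 proved 0.02 Å too long, which counts as a hit.

By bond order is meant the Wiberg bond order in the IAO basis, by charge the IAO charge, at B3LYP-D3(BJ)/def2-SVP. How far has each forming bond come on that measure? N5-C7 has covered 21% of the way to its product bond order at the transition state, and N8-C2 has covered 24% of the way to its product bond order. The blind forecast that N8-C2 would be further along than N5-C7 at the transition state does not hold: at the transition state, N8-C2 and N5-C7 are about equally far along.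

What remains of the bonds inside the partners? The azide chain shows an N5-N4 bond order of 1.46 at the transition state and an N4-N8 bond order of 2.10, and the alkyne shows a C7-C2 bond order of 2.53.

Where on the path does this structure lie? The saddle point is early, and the path runs in one stage.

How high is the climb to this point? What follows is electronic energy at ωB97M-V/def2-TZVP on geometries from B3LYP-D3(BJ)/def2-SVP in the gas phase, with each barrier counted from the separated molecules, wherever nothing else is named. The calculation gives a 19.3 kcal/mol barrier above the separated molecules, in electronic energy at ωB97M-V/def2-TZVP//B3LYP-D3(BJ)/def2-SVP in the gas phase. Concerning this climb, the blind forecast of 26.0 kcal/mol for the barrier in electronic energy above the separated molecules at ωB97M-V/def2-TZVP//B3LYP-D3(BJ)/def2-SVP in the gas phase proved 6.7 kcal/mol too high.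

What does it cost to bend each partner into shape? The electronic distortion energy of partner A at B3LYP-D3(BJ)/def2-SVP in the gas phase, 19.5 kcal/mol, is larger than that of partner B, 9.4 kcal/mol. The 19.5 kcal/mol of electronic energy to distort partner A, the 9.4 kcal/mol of electronic energy to distort partner B and the electronic interaction energy of -16.1 kcal/mol between them add up to the barrier of 12.8 kcal/mol in electronic energy above the separated molecules at B3LYP-D3(BJ)/def2-SVP in the gas phase.

Where does the step end? The new ring stands at the close of the path, with an N5-C7 distance of 1.36 Å at the product end of the path and an N8-C2 distance of 1.36 Å. For the whole step, the calculation reports a reaction energy that comes to -76.6 kcal/mol between the separate, relaxed molecules of the two sides, in electronic energy at ωB97M-V/def2-TZVP//B3LYP-D3(BJ)/def2-SVP in the gas phase.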